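A: How high is the barrier for turning this amide?

B: Take the drawing first: `[C@@H]1(C[C@H](C[C@@H]1N=C(N)N)C(=O)O)[C@H:6]([NH:3]C(C)=O)[C:2]([N:7]1[CH2:4]CC(C)C[CH2:1]1)=[O:5]`

A: The moving part is C2-N7, which joins carbonyl carbon C2, with its oxygen O5, to nitrogen N7 of a six-membered ring.

B: No bond forms or breaks: this is a turn around the bond from carbon to nitrogen in a tertiary amide.

A: Ring carbons C1 and C4 are both bonded to N7, and a methyl group sits on the ring carbon across from N7. On the acyl side, C2 is bonded to C6, which carries N3 with its acetyl group and also a cyclopentane ring. That ring bears a carboxylic acid and a guanidine group. What supplied the geometries and energies?

B: Behind energies and coordinates stands a neural network potential named OrbMol v2.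

A: Tell me the forecast first, the one made from the drawing and the motion alone.

B: The forecaster took C2-N7 for a partial double bond and reasoned that turning it cut the donation of the nitrogen lone pair into the carbonyl, which accounted for most of the barrier. It began from a plain dialkyl amide in the gas phase, then judged that the heavily branched C6 crowded the ring methylene on the side away from O5, straining the start and taking something off the barrier. At the saddle it pictured N7 going pyramidal with its lone pair turned away from the carbonyl, and the hydrogen on N3 perhaps bonding weakly to this more basic nitrogen, which trimmed the barrier a little further. It reasoned that the end states differed only by a swap of C1 and C4, ring methylenes nearly equivalent with the remote methyl on the ring's symmetry axis. Any gap therefore had to come from small changes in contacts with the chiral side chain and in the hydrogen-bond network, and it placed the end slightly above the start. It also had the axis stretching toward a single bond at the saddle as conjugation was lost.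

A: And the calculation?

B: Barriers count from the first minimum, in gas-phase electronic energy. It finds a barrier of 15.2 kcal/mol. The barrier is that of one starting conformer. The step ends 5.6 kcal/mol above its start, and the final form faces a return barrier of 9.6 kcal/mol.

A: How did the forecast do on those energies?

B: The forecast of 14.5 kcal/mol for the barrier came out 0.7 kcal/mol too low. On the end minus the start the forecaster gave 0.5 kcal/mol, which is 5.1 kcal/mol too low.

A: What was the source trained to copy?

B: The potential mimics ωB97M-V with def2-TZVPD.

A: What happens along the axis itself?

B: C2-N7 passes from 1.36 Å through 1.44 Å at the top of the barrier to 1.36 Å. On the axis at the transition state the forecaster said 1.45 Å, which is 0.01 Å too long. C2-O5 is 1.20 Å at the top of the barrier, against 1.22 Å in the starting form and 1.22 Å in the final form. At the top of the barrier C2-C6 stands at 1.52 Å; it is 1.53 Å in the starting form and 1.53 Å in the final form.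

A: What does N7 do?

B: The total of the bond angles around N7 moves from 357° through about 330° at the top of the barrier to 360°.

A: And the ring carbons on either side of it?

B: C4 and C1 trade places: C4 is on the side of O5 in the starting form, C1 in the final form. The torsion angle O5-C2-N7-C4 passes from about 5° in the starting form to 63° at the top of the barrier and to about 180° in the final form. The torsion O5-C2-N7-C1 passes from about 165° through -59° at the top of the barrier to about -5°. At the top of the barrier C4 and C1 straddle the carbonyl plane and lean toward O5.

A: What does the acyl side do meanwhile?

B: The group joined through C6-C2 turns as well. In the starting form the dihedral angle N3-C6-C2-O5 is about -100°, at the top of the barrier 142°, in the final form about 120°.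

A: Is there a second route for this turn?

B: Only one of the two ways over the top was calculated.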